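Let us take this case slowly, and you start with nothing but the drawings. The first partner is `COC(=O)[CH:9]=[N+:6]=[N-:4]`. Look at C9: it carries a hydrogen and the methyl ester group, and it is drawn with a double bond to N6, which bears the formal positive charge. N6 is in turn joined to the terminal N4, which bears the formal negative charge. The second partner is `FC(F)(F)[C:7]#[CH:1]`. Here C7 carries the trifluoromethyl group, and C1 carries only a hydrogen; a triple bond joins the two.

Now look at the product, `COC(=O)[C@@H:9]1[N:6]=[N:4][CH:1]=[C:7]1C(F)(F)F`. What has to happen? C9-C7 forms and N4-C1 forms. That puts the carbon with the ester group next to the carbon with the trifluoromethyl group, and the terminal nitrogen next to the carbon with the hydrogen. Within the partners, C9-N6 drops to a single bond, and the triple bond C7-C1 is drawn as a double bond in the product. The ring in the product has five members: C9, N6, N4, C1 and C7.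

You now have the questions. How high is the barrier? Where on the path does the transition state lie? And how far has each of the two new bonds come at the points we visit?

Two conventions come next. On words, by bond order is meant the Wiberg bond order in the IAO basis, by charge the IAO charge. On energies, what follows is electronic energy at B3LYP-D3(BJ)/def2-SVP in the gas phase wherever nothing else is named, with each barrier counted from the complex of the two partners.

We begin at the reactant end and look at the two gaps that must close, the one at C9 and the one at N4. In the calculation, at 2% of the stretch of the path in which the bonds change the electronic energy at B3LYP-D3(BJ)/def2-SVP in the gas phase is 8.5 kcal/mol above the complex of the two partners, with C9-C7 at 2.63 Å (bond order 0.06), N4-C1 at 2.59 Å (0.06).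

Where is the top? The computed path shows that the transition state comes at 35% of the stretch of the path in which the bonds change. There the reacting atoms form a ring of five atoms, and the calculation finds a 16.6 kcal/mol barrier in electronic energy above the complex of the two partners at B3LYP-D3(BJ)/def2-SVP in the gas phase. Does a second level give the same height? Single-point energies on the same geometries yield a 19.1 kcal/mol barrier in electronic energy above the complex of the two partners at ωB97M-V/def2-TZVP//B3LYP-D3(BJ)/def2-SVP in the gas phase.

What about the pace of each new bond? For the carbon-carbon contact, C9-C7 reaches half of its change at 49% of the stretch of the path in which the bonds change. For the nitrogen-carbon contact, N4-C1 reaches half of its change at 55% of that stretch. And as for the shape of the whole journey, the path has a single stage.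

Now go to the product end and look again at the same two distances, which by now belong to the ring you drew at the start. Near the end of the computed path, at 97% of the stretch of the path in which the bonds change the electronic energy at B3LYP-D3(BJ)/def2-SVP in the gas phase is 32.6 kcal/mol below the complex of the two partners, with C9-C7 at 1.55 Å (bond order 0.96), N4-C1 at 1.57 Å (1.00).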